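On the left of `[N-:4]=[N+:8]=[O:5].CC(C)(C)C[C:2]#[CH:1]>>CC(C)(C)C[c:2]1[o:5][n:8][n:4][cH:1]1`, C2 of the alkyne carries a methylene group, that methylene carries a tert-butyl group, and C1 at the end of the triple bond carries a hydrogen atom. The other molecule is a chain of three atoms, with N8 in the middle, N4 at one end and O5 at the other. As drawn, from left to right, this step is a 1,3-dipolar cycloaddition of nitrous oxide to an alkyne.

Where do the formal charges stand? N4 bears a negative formal charge and N8 a positive one. The alkyne bears none, and neither does the product.

What stands on the right? One molecule, `CC(C)(C)C[c:2]1[cH:1][n:4][n:8][o:5]1`, an oxadiazole whose ring of five atoms runs C2, O5, N8, N4, C1 and back to C2.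

Which bonds are new? There are two: O5-C2 joins the oxygen end of the chain to the alkyne carbon that bears the methylene group, and N4-C1 joins the nitrogen end to the carbon that bears the hydrogen atom.

Which bonds are gone? No atom leaves its partner. The O5-N8 double bond drops to a single bond, and the triple bond C2-C1 of the alkyne appears as a double bond in a Kekulé drawing of the ring.

All energies are electronic energies in the gas phase; reaction energies are differences between the separate, relaxed molecules of the two sides; both levels are run on one set of geometries, from B3LYP-D3(BJ)/def2-SVP. At M06-2X/def2-TZVP this step's reaction energy is -42.8 kcal/mol; at ωB97M-V/def2-TZVP it is -46.2 kcal/mol; the shift is -3.4 kcal/mol. In this class, with 119 steps counted, the median shift is -3.3 kcal/mol, with eight of ten between -3.9 kcal/mol and -3.0 kcal/mol; this step is among those counted and lies inside that span. Given a further step of the class, the reaction energy at ωB97M-V/def2-TZVP is estimated as the one at M06-2X/def2-TZVP less 3.3 kcal/mol, allowing 0.6 kcal/mol, that span's farthest reach from its median; such a margin covers the move from one level to the other and says nothing of the error left at the second. Worked on this step, -42.8 kcal/mol less 3.3 kcal/mol makes -46.1 kcal/mol, where ωB97M-V/def2-TZVP gives -46.2 kcal/mol, 0.1 kcal/mol away, inside the margin; without the median shift the two values lie 3.4 kcal/mol apart.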